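Bonds to make and break, from `[H]/N=[C:3]1\CC(C)[CH:8]=[CH:6][N:7]1C>>[H]/N=[C:3]1\CC(C)[CH:8]1/[CH:6]=[N:7]/C`: C3-C8 has to be made, N7-C3 has to be broken. This step is classed by the bonds that change in it: a carbon-carbon bond forms, a carbon-nitrogen bond breaks, a carbon-nitrogen single bond becomes a double bond and a carbon-carbon double bond becomes a single bond; the other members are steps that start from one molecule, taken from two public data sets and computed anew, that share this pattern. Of a structure only the changing bonds, and which of them have an atom in common, decide on membership; 10 non-hydrogen atoms is the largest member's size.

Now the reactant. It's one neutral molecule built on a six-membered ring, and going round it gives N7, C3, a methylene carbon, a carbon carrying a methyl group, C8, C6, then back to N7. C3 carries an imine group outside the ring, its nitrogen bearing one hydrogen, and has single bonds to N7 and the methylene carbon. N7 has three single bonds, to C3, to C6 and to its methyl group, and bears no hydrogen. C6 and C8 each bear one hydrogen and share the ring's carbon-carbon double bond. C3 and C8 have two ring atoms between them on either side. C3-C8 forms across the ring. N7-C3 breaks, and the six-membered ring opens there. N7-C6 rises to a double bond. C6-C8 drops to a single bond. At the saddle point the reacting atoms C3, C8, C6 and N7 form a ring of four atoms.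

The product is again one neutral molecule, and what's new in it is a four-membered carbon ring of C3, C8, the methylene carbon and the methyl-bearing carbon. C3 now bears C8 in place of N7. C8 now bears C6 as a side chain, with one hydrogen of its own. That chain is a carbon-nitrogen double bond, C6 with its hydrogen and N7 with its methyl group.

The two barriers told here count from the minimum at the reactant end of the path; in this class one molecule passes through the saddle point; all at B3LYP-D3(BJ)/def2-SVP, geometries and harmonic frequencies too, as an ideal gas at 298.15 K and 1 atm. Three terms lead from the electronic barrier to the free energy of activation: zero-point energy, thermal enthalpy, and minus the temperature times the entropy, each as a change. -4.4 kcal/mol: that is the correction of this step, whose barrier is 88.2 kcal/mol in electronic energy and 83.8 kcal/mol in free energy. Taken alone the entropy term amounts to -0.6 kcal/mol; with one molecule, translation is kept and rotation nearly so, and what changes is vibration. Counted over 194 of the class's steps, the correction has a median of -1.7 kcal/mol; the middle four fifths reach from -3.4 kcal/mol to -0.6 kcal/mol; the step told here lies under that range. The rule to carry over: electronic barrier less 1.7 kcal/mol gives the barrier in free energy, within 1.7 kcal/mol for at least four in five counted steps. Tried on this step: 88.2 kcal/mol with 1.7 kcal/mol taken off comes to 86.5 kcal/mol; the calculation gives 83.8 kcal/mol: 2.7 kcal/mol off, outside the margin.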